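Question: for the hydrogen transfer `CN(C[CH2:9][OH:3])[C:1](C)=[O:8]>>CN(C[CH:9]=[O:3])[CH:1](C)[OH:8]`, how high is the barrier at each of three levels of theory, and how does the number move from one level to the next?

Answer. The reactant `C[C:1](=[O:8])N(C)C[CH2:9][OH:3]` carries two oxygen-bearing groups on one nitrogen atom. On one side stands the acetyl group: C1 bears a methyl group, the nitrogen atom and the doubly bonded O8. On the other side a methylene group links the nitrogen atom to C9, which bears H9 and the hydroxyl oxygen O3 with its hydrogen H3. The nitrogen atom also holds a methyl group. In the product `C[CH:1]([OH:8])N(C)C[CH:9]=[O:3]` both hydrogens have changed places. C9-H9 breaks and C1-H9 forms. O3-H3 breaks and O8-H3 forms. C9-O3 rises to a double bond, which leaves an aldehyde group at that end of the molecule. C1-O8 drops to a single bond, which leaves a hydroxyl group on C1. At the saddle point the reacting atoms form a ring of six atoms: C1, H9, C9, O3, H3 and O8.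

The saddle point and the minima on both sides were optimised at B3LYP-D3(BJ)/def2-SVP in the gas phase; every other level is a single point on those geometries. Two things are open. How high is the climb to the saddle point? What does the same climb cost when the level is changed?

On the convention: unless something else is named, an energy here is an electronic energy at B3LYP-D3(BJ)/def2-SVP in the gas phase, and a barrier is counted from the minimum at the reactant end of the path.

For the climb, the calculation gives that the barrier in electronic energy above the minimum at the reactant end of the path in the gas phase, always with the saddle point and the minima on both sides as optimised at B3LYP-D3(BJ)/def2-SVP, comes to 58.6 kcal/mol at B3LYP-D3(BJ)/def2-SVP, 58.9 kcal/mol at B3LYP/def2-SVP and 61.1 kcal/mol at ωB97M-V/def2-TZVP.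

The reaction energies are next. At the geometry's own level the calculation gives a reaction energy in electronic energy between the minima at the two ends of the path at B3LYP-D3(BJ)/def2-SVP in the gas phase that comes to 24.9 kcal/mol. The second level gives a reaction energy in electronic energy between the minima at the two ends of the path at B3LYP/def2-SVP//B3LYP-D3(BJ)/def2-SVP in the gas phase that comes to 25.5 kcal/mol. The third level gives a reaction energy in electronic energy between the minima at the two ends of the path at ωB97M-V/def2-TZVP//B3LYP-D3(BJ)/def2-SVP in the gas phase that comes to 22.0 kcal/mol.

Now the shifts of the barrier, in the same order of levels. Set against B3LYP-D3(BJ)/def2-SVP, B3LYP/def2-SVP//B3LYP-D3(BJ)/def2-SVP moves the barrier, counted from the minimum at the reactant end of the path, by 0.3 kcal/mol, which counts as about the same, both in electronic energy in the gas phase. Set against B3LYP-D3(BJ)/def2-SVP, ωB97M-V/def2-TZVP//B3LYP-D3(BJ)/def2-SVP raises the barrier, counted from the minimum at the reactant end of the path, by 2.5 kcal/mol, both in electronic energy in the gas phase.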